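`C[C@H]1[C@H](C(=O)N(C)C)[C@@H:6]2[C:1](=O)[O:3][C@H:8]1[CH:9]=[CH:7]2`

The two bonds that have to break are C6-C1 and C8-O3, in `C[C@H]1[C@H](C(=O)N(C)C)[C@@H:6]2[C:1](=O)[O:3][C@H:8]1[CH:9]=[CH:7]2>>O=[C:1]=[O:3].C[C@H]1[C@H](C(=O)N(C)C)[CH:6]=[CH:7][CH:9]=[CH:8]1`. As drawn, from left to right, this step is a retro-Diels-Alder loss of carbon dioxide from the bicyclic adduct of a 2-pyrone and an alkene. Notes on the adduct: it is a bicycle with C6 and C8 as bridgeheads, and three bridges join them. One bridge is the lactone link: C1 carries the carbonyl oxygen and is bonded to C6 and to O3, and O3 is bonded to C8. The second bridge is the alkene, C7 double-bonded to C9, with C7 attached to C6 and C9 attached to C8. The third bridge is a saturated pair of ring carbons. The one attached to C6 carries the dimethylamide group, and the one attached to C8 carries a methyl group. Each bridgehead also bears one hydrogen. C6 is therefore bonded to a carbonyl carbon, and C8 to the ring oxygen. C1 and O3 end up in carbon dioxide, where O3-C1 rises to a double bond. In the carbon skeleton, C6-C7 rises to a double bond, C9-C8 rises to a double bond, and C7-C9 drops to a single bond. The new molecule is a six-membered cyclohexadiene, and C6 and C8 are now alkene carbons, each bearing one hydrogen. Measured from the reactant at its lowest located minimum, the two barriers share one level, B3LYP-D3(BJ)/def2-SVP in the gas phase, which also gave geometries and harmonic frequencies; in this class one molecule passes through the saddle point. The energy that vibrations keep at absolute zero, the zero-point energy, differs between starting point and saddle point: that difference is added to the electronic barrier. This step's barrier is 31.7 kcal/mol in electronic energy and 29.2 kcal/mol with zero-point energy: a correction of -2.5 kcal/mol. Four in five corrections among 413 counted steps of this class fall between -2.7 kcal/mol and -2.4 kcal/mol; the median is -2.6 kcal/mol; the step told here lies inside that range. On a further step of the class take 2.6 kcal/mol off the electronic barrier and keep a margin of 0.2 kcal/mol: that held in at least four of five counted steps. Checked on this step itself: 29.1 kcal/mol from the rule, 29.2 kcal/mol from the calculation, a distance of 0.1 kcal/mol, inside the margin.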